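What does the barrier of this step come to in two kinds of calculation, and what margin do I allow on a next step like it?

Begin with the groups that sit on the reacting atoms in the reaction as drawn: `N[c:3]1o[cH:4][c:5](N)[c:9]1O>>N[C:3]12O[CH:4]1[C:5](N)=[C:9]2O`. What is called its class here: steps of two public data sets, computed anew, whose bonds form, break and change in order between the same elements and in the same pattern as this one's.

C3 carries an amino group and is bonded to the ring oxygen. C4, the other carbon on that oxygen, carries one hydrogen. C5 carries the second amino group, and C9 carries a hydroxyl group. Three of the four carbons therefore bear a group joined through nitrogen or oxygen, and C4 is the one that bears hydrogen.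

The reactant is a furan, a ring of five atoms: going round from the oxygen, one meets C3, C9, C5 and C4. Written with localised bonds, it has double bonds at C3-C9 and C5-C4 and a single bond at C9-C5. The product has the same atoms as the reactant, and one molecule makes the whole change.

The one bond that forms is C3-C4, which joins the two carbons on the oxygen directly. C3-C9 drops to a single bond. C5-C4 drops to a single bond as well. C9-C5 rises to a double bond. Both carbon-oxygen bonds of the ring stay in place, and the hydrogens stay on their atoms.

The product, `N[C:5]1=[C:9](O)[C:3]2(N)O[CH:4]12`, has two new rings that share C3-C4: a three-membered ring of C3, C4 and the oxygen, and a four-membered ring of C3, C4, C5 and C9. C3 now has four single bonds, one of them to its amino group, and C4 has four, one of them to its hydrogen. The amino group on C5 and the hydroxyl group on C9 now stand on the new double bond.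

The geometries come from B3LYP-D3(BJ)/def2-SVP; the barriers, electronic energies in the gas phase, count from the minimum at the reactant end of the path. -0.7 kcal/mol: by so much this step's barrier moves from M06-2X/def2-TZVP, 74.6 kcal/mol, to ωB97M-V/def2-TZVP, 73.9 kcal/mol. For that change the class's median is -1.2 kcal/mol over 59 steps computed alike; eight of ten lie between -2.1 kcal/mol and -0.6 kcal/mol; this step lies inside that span. Add the class's median to a barrier at M06-2X/def2-TZVP: in eight of ten or more of these steps the sum lay within 0.9 kcal/mol of the barrier at ωB97M-V/def2-TZVP; on a next step of the class allow for as much. This step's own sum, 73.4 kcal/mol, misses its barrier at ωB97M-V/def2-TZVP by 0.5 kcal/mol: within the allowance; taken as it is, the barrier at M06-2X/def2-TZVP misses that at ωB97M-V/def2-TZVP by 0.7 kcal/mol; this step is one of the 59 steps counted.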